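`C[C:8]1=[C:6](F)[C@H:9]2CC[C@@H:7]1[C:5]2=[O:1]>>C[C:8]1=[CH:7]CC[CH:9]=[C:6]1F.[C-:5]#[O+:1]`

`C[C:8]1=[C:6](c2ccccc2)[C@@H:9]2CC[C@H:7]1[C:5]2=[O:1]>>C[C:8]1=[CH:7]CC[CH:9]=[C:6]1c1ccccc1.[C-:5]#[O+:1]`

Taken from left to right as drawn, the one reaction is a cheletropic loss of carbon monoxide from a cyclic ketone to a diene and so is the other.

The fluoro member and the phenyl member share one set of labelled atoms and one set of bond changes. The left-hand side of each holds a single molecule, a bicyclic ketone built on a six-membered carbon ring with a one-carbon bridge. In this ketone the carbonyl carbon C5 forms the bridge: it joins C7 to C9 and carries O1 through a double bond, and C6 and C8 are the two ends of the ring's carbon-carbon double bond. The right-hand side of each holds two molecules, a monocyclic diene with a six-membered ring and carbon monoxide, which consists of C5 and O1 alone. Two bonds break, C9-C5 and C7-C5. C9-C6 and C8-C7 rise to double bonds, and C6-C8 drops to a single bond. C5-O1 is drawn as a triple bond on the right-hand side, with a negative formal charge on C5 and a positive one on O1.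

The one group that is changed stands on C6: a fluorine atom in the fluoro member, and a phenyl ring, bound through one of its carbons, in the phenyl member. On the left-hand side, the group sits on an atom whose bonds change, as C6 belongs to both C6-C8 and C9-C6, and C6 is next to C9, which loses its bond to C5. On the right-hand side, the group sits on C6 as a diene carbon, double-bonded to C9 and single-bonded to C8.

What is compared throughout is the electronic reaction energy in the gas phase; reactants and products keep the structures optimised at B3LYP-D3(BJ)/def2-SVP, at whichever level their energy is computed; lower means more negative or less positive, and a lower member is named only where the two differ by more than 1.0 kcal/mol; one definition serves both members: right-hand side less left-hand side, taken between the separate, relaxed molecules of the two sides.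

At B3LYP-D3(BJ)/def2-SVP the reaction energy of the fluoro member is 9.0 kcal/mol and that of the phenyl member 14.2 kcal/mol: a difference of 5.2 kcal/mol, and the fluoro member lies lower.

At ωB97M-V/def2-TZVP, 5.6 kcal/mol is computed as the reaction energy of the fluoro member, 10.3 kcal/mol as that of the phenyl member: the fluoro member is lower in reaction energy by 4.7 kcal/mol.

Subtracting the fluoro member's reaction energy from the phenyl member's gives the energy of a formal exchange: the phenyl member's reaction forwards, the fluoro member's backwards.

Putting ωB97M-V/def2-TZVP in place of B3LYP-D3(BJ)/def2-SVP shifts the fluoro member's reaction energy by -3.4 kcal/mol and the phenyl member's by -3.9 kcal/mol; with its sign, the difference is +5.2 kcal/mol before and +4.7 kcal/mol after the change, 0.5 kcal/mol apart.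

For 320 pairs from 264 reactions of the class, by size, reaction energies shift by 4.5 kcal/mol in the median and differences change by 0.5 kcal/mol; eight in ten differences change by no more than 1.1 kcal/mol; 192 pairs can be ranked at B3LYP-D3(BJ)/def2-SVP, and at ωB97M-V/def2-TZVP the ranking is unchanged in 148, reversed in none and lost, as too close, in 44; that count includes this pair.

For one more pair from the class, no correction is applied: the difference at B3LYP-D3(BJ)/def2-SVP is taken over at ωB97M-V/def2-TZVP, and eight times out of ten that misses by 1.1 kcal/mol or less; the ranking is kept in 148 of 192 ranked pairs; the 0.5 kcal/mol of a difference compares with 4.5 kcal/mol for a reaction energy on its own: at least double; the 1.1 kcal/mol reflects how the differences scatter, not how accurate either level is.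

In this pair the difference changes by 0.5 kcal/mol, within the rule's 1.1 kcal/mol; the fluoro member stays the lower member, at B3LYP-D3(BJ)/def2-SVP and at ωB97M-V/def2-TZVP.

How often such an estimate holds was counted on some computed cases of the class; for further cases it may hold less often.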